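`CO[C:6]1=[C:5](C=O)[C@H:2]2CC[C@@H:9]1[C:1]2=[O:4]>>CO[C:6]1=[CH:9]CC[CH:2]=[C:5]1C=O.[C-:1]#[O+:4]`

`CO[C:6]1=[C:5](OC(C)=O)[C@@H:2]2CC[C@H:9]1[C:1]2=[O:4]>>CO[C:6]1=[CH:9]CC[CH:2]=[C:5]1OC(C)=O.[C-:1]#[O+:4]`

The two reactions drawn here belong to one class: read from left to right, each is a cheletropic loss of carbon monoxide from a cyclic ketone to a diene.

Same in both, the formyl member and the acetoxy member: a bridged bicyclic ketone, built on a six-membered carbocycle with a one-carbon carbonyl bridge across it. C2 and C9 are the bridgeheads, linked on one side through two methylene carbons and on the other through C5 and C6. C1, double-bonded to O4, spans C2 and C9. C5 and C6 are drawn with a double bond between them, and C6 carries a methoxy group. Two bonds break, C2-C1 and C9-C1, and no bond between separate atoms forms as drawn. Inside the ring, C2-C5 rises to a double bond, C6-C9 rises to a double bond, and C5-C6 drops to a single bond; in the departing bridge, C1-O4 rises to a triple bond. The one change between the members is the group on C5: a formyl group, attached through its carbon, in the formyl member; an acetoxy group, attached through oxygen, in the acetoxy member. No bond to C5 breaks, and it stands next to C2, one of the two carbons that gives up its bond to C1. The products are carbon monoxide, from C1 and O4, and a cyclohexadiene bearing the methoxy group on C6 and the member's own group on C5.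

The barriers are told in electronic energy, all of them at B3LYP-D3(BJ)/def2-SVP; one set of geometries, from the gas phase, serves both media; which barrier is the lower is said only for gaps over 1.0 kcal/mol; both members' barriers are counted from the reactant at its lowest located minimum.

In the gas phase, the formyl member has a barrier of 35.2 kcal/mol and the acetoxy member one of 36.5 kcal/mol; the gap is 1.3 kcal/mol, and the lower barrier is the formyl member's.

In a conductor-like polarizable continuum model of acetonitrile one finds a barrier of 35.5 kcal/mol for the formyl member and of 37.0 kcal/mol for the acetoxy member; between the two lies a gap of 1.5 kcal/mol, the formyl member being the lower.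

Going from the gas phase to the conductor-like model of acetonitrile, the barrier of the formyl member moves by +0.3 kcal/mol, that of the acetoxy member by +0.5 kcal/mol; the gap between the two, counted as the acetoxy member's barrier less the formyl member's, changes from +1.3 kcal/mol to +1.5 kcal/mol, by 0.2 kcal/mol.

Over 320 counted pairs, made of 264 reactions of this class, a single barrier moves by a median of 2.0 kcal/mol, the gap of a pair by a median of 0.3 kcal/mol, signs left aside; eight of ten gaps keep within 0.6 kcal/mol; counted over the 131 pairs whose gap is called in the gas phase: the same order in the conductor-like model of acetonitrile in 116, the other order in none, too close to call in 15; this pair is one of those counted.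

As for a further pair of this class, carry the gap over from the gas phase to the conductor-like model of acetonitrile unchanged and allow 0.6 kcal/mol, which covers eight cases of ten; a barrier by itself moves by 2.0 kcal/mol in the median, at least twice as far as a gap (0.3 kcal/mol); how true the continuum model is lies outside these numbers.

Here the gap moves by 0.2 kcal/mol and so lies within the 0.6 kcal/mol that eight of ten keep; the order of the two holds, with the formyl member the lower in the gas phase as in the conductor-like model of acetonitrile.

How often such an estimate holds was counted on some computed cases of the class; for further cases it may hold less often.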